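How far along its path does the saddle point of this step lie, and how does the step stand among others of its kind?

Let us take the drawing as it stands, `C1CC1[N+:9](=[CH2:6])[O-:4].C[C:5]([N+](=O)[O-])=[CH2:3]>>C[C@@:5]1([N+](=O)[O-])[CH2:6][N:9](C2CC2)[O:4][CH2:3]1`, and read off what sits at each reacting atom. The nitrone is `C1CC1[N+:9](=[CH2:6])[O-:4]`. Its N9 carries a formal positive charge and bears a cyclopropyl group, a ring of three carbons. Its O4 carries a formal negative charge and is bonded to N9 alone. Its C6 is a methylene end, doubly bonded to N9, with two hydrogens as its only other neighbours. The alkene is `C[C:5]([N+](=O)[O-])=[CH2:3]`. Its C5 bears two groups, a methyl group and a nitro group, and is doubly bonded to C3. Its C3 is a methylene end with two hydrogens. Among C6, C5, O4 and C3, the four atoms that take up a new bond, C5 alone bears groups of its own, and the cyclopropyl group stands next to C6 and O4, on N9.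

The step drawn here, read from left to right, is a 1,3-dipolar cycloaddition of a nitrone to an alkene.

Now follow the atoms from the left of the arrow to the right. Two bonds form. C6-C5 forms between the methylene end of the nitrone and the carbon that bears the methyl and nitro groups. O4-C3 forms between the nitrone oxygen and the methylene end of the alkene. C6-N9 drops to a single bond, and C5-C3 drops to a single bond. N9-O4 is drawn as a single bond on both sides of the arrow.

The product is `C[C@:5]1([N+](=O)[O-])[CH2:3][O:4][N:9](C2CC2)[CH2:6]1`. Going round its ring you pass C5, C6, N9, O4 and C3, and then return to C5. N9 still bears the cyclopropyl group, and neither N9 nor O4 carries a formal charge any more. C5 now holds four different neighbours: the methyl group, the nitro group, C6 and C3. At the saddle point the reacting atoms form a ring of five atoms, and the transition state is exo. How far have C6-C5 and O4-C3 come at that point?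

At B3LYP-D3(BJ)/def2-SVP in the gas phase: electronic energies, counted from the complex of the two partners; a bond's progress is the share made of its change in Wiberg bond order between the path's two ends.

This step's barrier is 12.4 kcal/mol and its reaction energy -16.9 kcal/mol.

The saddle point in numbers: C6-C5 2.21 Å (bond order 0.35) and O4-C3 1.92 Å (bond order 0.48).

At the saddle point the two forming bonds have come 42% of their way on the mean; its class, 415 steps computed alike, has a median of 39%, with eight of ten from 30% to 42%: this step lies at the upper edge of that span, within a point of its end.

Up to a reaction energy of -20.9 kcal/mol, their median, these steps make up the more downhill half, with saddle points at a median of 37%; the other half at 41%: in this class the bonds have come less far at the saddle points of the more downhill steps; this step is of the less downhill half.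

The 87 classes computed alike, cut in three by their median reaction energies: in the most downhill third (-107.9 kcal/mol to -31.5 kcal/mol) the classes' saddle points lie at a median of 27%, in the middle third at 39%, in the third at the uphill end (-9.5 kcal/mol to +39.7 kcal/mol) at 51%; this step's class, at -20.9 kcal/mol, is of the middle third; for related steps textbooks know this direction, the more downhill the earlier the saddle point, as the Hammond postulate.

On a next step of this step's class allow for 9 points to either side of the class's median: eight of ten or more of its steps lie within that; less far the more downhill that next step is.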